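I begin at the reactant end of the path. I write the reaction down as drawn: `[CH2:7]=[O+:3][O-:4].COCC(COC)C[OH:1]>>COCC(COC)C[O:1][CH2:7][O:3][OH:4]`. Now the left partner, `[CH2:7]=[O+:3][O-:4]`. C7 is a methylene carbon. It has a double bond to O3. O3 carries the positive charge and O4 the negative one. So the three heavy atoms form a chain: C7, O3, O4. Now the right partner, `COCC(COC)C[OH:1]`. Its O1 holds H1, and the rest of the molecule is a branched chain with two methoxy groups. As drawn, from left to right, this step is an addition of the O-H bond of a single water or alcohol molecule across a carbonyl oxide, computed in the gas phase.

I compare both sides. The product is `COCC(COC)C[O:1][CH2:7][O:3][OH:4]`. C7 now carries O1 and O3, and O4 carries the former H1. So C7-O1 forms. O4-H1 forms. O1-H1 breaks. Two bonds form and one breaks, and H1 has changed its oxygen. C7-O3 drops to a single bond. The two methoxy groups stay as drawn on both sides. O1, C7, O3 and O4 stand in one chain in the product. Three things are open for me: where the transition state lies, how high it stands, and how the bond changes are timed. I settle them by walking the path.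

I need my conventions now. Unless the sentence names something else, read every energy as electronic energy at B3LYP-D3(BJ)/def2-SVP in the gas phase and every barrier as measured from the complex of the two partners. Charges are IAO charges and bond orders are Wiberg bond orders in the IAO basis.

I take up three bonds, C7-O1, O4-H1 and O1-H1, and I keep them in view all the way. In the calculation, the point at 2% of the stretch of the path in which the bonds change has an electronic energy at B3LYP-D3(BJ)/def2-SVP in the gas phase of 2.4 kcal/mol above the complex of the two partners, with 2.33 Å for C7-O1 (bond order 0.15), 1.80 Å for O4-H1 (0.11), 0.99 Å for O1-H1 (0.76). Where does the transition state lie? The transition state lies at 30% of the stretch of the path in which the bonds change. How high is it? The climb comes out as a barrier of 3.4 kcal/mol above the complex of the two partners, in electronic energy at B3LYP-D3(BJ)/def2-SVP in the gas phase. Beside it stands a barrier of 2.2 kcal/mol above the complex of the two partners, in electronic energy at ωB97M-V/def2-TZVP//B3LYP-D3(BJ)/def2-SVP in the gas phase. Is this transition state early or late? Early or late is judged here by the bond orders: on average the three forming and breaking bonds have come 17% of their way at the transition state (early under 40%, late over 60%), which makes it early; the place on the way, in per cent of the stretch, is a second measure. Which has come further at the transition state, C7-O1 or O4-H1? At the transition state, O4-H1 is less advanced than C7-O1. And how do C7-O1 and O1-H1 compare there? C7-O1 is further along than O1-H1 at the transition state. Do the bonds change together or one after the other? Along the path O4-H1 and O1-H1 change together. Along the path the bonds change in one stage.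

I return to C7-O1, O4-H1 and O1-H1. On the computed path, the point at 95% of the stretch of the path in which the bonds change has an electronic energy at B3LYP-D3(BJ)/def2-SVP in the gas phase of 31.3 kcal/mol below the complex of the two partners, with 1.47 Å for C7-O1 (bond order 0.93), 0.99 Å for O4-H1 (0.76), 1.71 Å for O1-H1 (0.10). From the point at 95% of that stretch the energy has 12.4 kcal/mol yet to fall to the minimum at the product end of the path. For the step as a whole, the calculation gives a reaction energy of -43.7 kcal/mol between the minima at the two ends of the path, in electronic energy at B3LYP-D3(BJ)/def2-SVP in the gas phase.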